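`F[C:1](=[CH2:7])[N-:8][N+:2]#[C:4]c1ccccc1`

The bonds at stake are C4-C7, N8-C1, C4-N2 and C1-C7, and the labels in the reaction mark them: `F[C:1](=[CH2:7])[N-:8][N+:2]#[C:4]c1ccccc1>>F[C:1]1=[N:8][N:2]=[C:4](c2ccccc2)[CH2:7]1`. The step drawn here, read from left to right, is a 1,5-electrocyclisation of an N-vinyl nitrile imine.

Start at the left-hand structure, `[CH2:7]=[C:1](F)[N-:8][N+:2]#[C:4]c1ccccc1`, and read it as a chain of five atoms with C7 at one end and C4 at the other. C7 is a methylene end, carrying two hydrogens and a double bond to C1. C1 carries the fluorine and a single bond to N8. N8 bears the formal negative charge and has no hydrogen. Next to it stands N2, which bears the formal positive charge and has a triple bond to C4. C4 carries the phenyl ring. The two formal charges cancel, and the molecule as a whole is neutral. In this structure C4 has two neighbours, N2 and the phenyl ring, and C7 has one neighbour apart from its hydrogens, C1.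

One new bond has to be made, and it joins the two ends of that chain: C4-C7 forms. Nothing has to be broken outright, and no atom enters or leaves. The remaining work is a reshuffling of bond orders along the chain. C1-C7 drops to a single bond. N8-C1 rises to a double bond. C4-N2 drops from a triple bond to a double bond. The bond between the two nitrogens is single on both sides of the drawing. The phenyl ring stays as drawn on both sides, and so does the carbon-fluorine bond.

What is new in the product, `F[C:1]1=[N:8][N:2]=[C:4](c2ccccc2)[CH2:7]1`, is a neutral five-membered ring of C1, N8, N2, C4 and C7, with the methylene C7 now held between C1 and C4.

Counted from the reactant at its lowest located minimum; in this class one molecule passes through the saddle point; all at B3LYP-D3(BJ)/def2-SVP, geometries and harmonic frequencies too, as an ideal gas at 298.15 K and 1 atm. From electronic to Gibbs free energy a barrier adds three changes: zero-point energy, thermal enthalpy, and entropy times minus the temperature. A correction of +1.2 kcal/mol leads from 18.4 kcal/mol in electronic energy to 19.6 kcal/mol in free energy. The entropy term alone comes to +2.3 kcal/mol: a single molecule keeps its translation and nearly all its rotation on the way to the saddle point. 99 reactions of the class are counted: their median correction is +0.7 kcal/mol, and four of five run from -0.1 kcal/mol to +1.2 kcal/mol; here it lies at the upper end of that range. Adding 0.7 kcal/mol to the electronic barrier of each of these reactions gave the one in free energy to within 0.8 kcal/mol in at least four cases in five: the margin to keep. Here: 18.4 kcal/mol plus 0.7 kcal/mol makes 19.1 kcal/mol, against 19.6 kcal/mol computed: 0.5 kcal/mol apart, inside the margin.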